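The reaction as drawn is `C=CC[N:4]=[N+:2]=[N-:9].Brc1ccc([C:7]#[CH:8])cc1>>C=CC[n:4]1[n:2][n:9][c:7](-c2ccc(Br)cc2)[cH:8]1`. The azide carries an allyl group on N4, and its chain of three nitrogen atoms ends in N9, which bears no substituent. In the drawing, N2 holds a formal positive charge and N9 a formal negative charge. On the alkyne, C7 bears a benzene ring with a bromine atom opposite the point of attachment, while C8 bears a hydrogen atom. The allyl group's own carbon-carbon double bond stands apart from the reacting atoms and is drawn alike on both sides. The step drawn here, read from left to right, is a 1,3-dipolar cycloaddition of an azide to an alkyne.

Two new bonds are needed to connect the partners: N4-C8 forms, and N9-C7 forms. The product contains a five-membered ring made of N4, N2, N9, C7 and C8, with the allyl group on N4 and the bromine-bearing benzene ring on C7. At the saddle point, the reacting atoms form a ring of five atoms. This saddle point and the minima on both sides were optimised at B3LYP-D3(BJ)/def2-SVP in gas phase. The levels B3LYP-D3(BJ)/def2-TZVP and M06-2X/def2-TZVP are single points on those geometries.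

What does another basis set do to the barrier? What happens when the functional and the basis set are both exchanged? How high is the barrier at each level, and what reaction energy belongs to each? Energies are given in electronic energy at B3LYP-D3(BJ)/def2-SVP in the gas phase and a barrier is counted from the separated molecules, unless something else is named.

For the basis set, in electronic energy in the gas phase, the change from B3LYP-D3(BJ)/def2-SVP to B3LYP-D3(BJ)/def2-TZVP//B3LYP-D3(BJ)/def2-SVP raises the barrier, counted from the separated molecules, by 4.3 kcal/mol. For the functional and basis set at once, in electronic energy in the gas phase, the change from B3LYP-D3(BJ)/def2-SVP to M06-2X/def2-TZVP//B3LYP-D3(BJ)/def2-SVP raises the barrier, counted from the separated molecules, by 8.2 kcal/mol. The barriers themselves come next. Keeping the structures of the saddle point and of the minima on both sides as B3LYP-D3(BJ)/def2-SVP gave them, the barrier in electronic energy above the separated molecules in the gas phase is 14.0 kcal/mol at B3LYP-D3(BJ)/def2-SVP, 18.3 kcal/mol at B3LYP-D3(BJ)/def2-TZVP and 22.2 kcal/mol at M06-2X/def2-TZVP.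

The two ends of the step remain to be compared. For the azide and alkyne on one side and the ring product on the other, the calculation has a reaction energy of -76.2 kcal/mol in electronic energy between the separate, relaxed molecules of the two sides at B3LYP-D3(BJ)/def2-SVP in the gas phase. The next single point brings a reaction energy of -67.8 kcal/mol in electronic energy between the separate, relaxed molecules of the two sides at B3LYP-D3(BJ)/def2-TZVP//B3LYP-D3(BJ)/def2-SVP in the gas phase. The last one brings a reaction energy of -72.7 kcal/mol in electronic energy between the separate, relaxed molecules of the two sides at M06-2X/def2-TZVP//B3LYP-D3(BJ)/def2-SVP in the gas phase.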